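I start from the drawing. The step is `COC(=O)[C:1](C(C)=O)=[N+:8]=[N-:9].c1cc([C:7]#[CH:6])co1>>COC(=O)[C@@:1]1(C(C)=O)[N:8]=[N:9][C:7](c2ccoc2)=[CH:6]1`. I read the left side. C1 is the diazo carbon, and it carries two groups, the ester group and the acetyl group. Both are joined to C1 through their carbonyl carbons. There is no hydrogen on C1. N8 sits between C1 and N9, with a formal positive charge on N8 and a formal negative charge on N9. Now the other partner. C6 and C7 are the two ends of the triple bond. C6 carries a hydrogen. C7 carries the furan ring, joined through a ring carbon that is one atom removed from the ring oxygen.

The step drawn here, read from left to right, is a 1,3-dipolar cycloaddition of a diazo compound to an alkyne.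

Next, the bonds. Two bonds form: C1-C6 forms, and N9-C7 forms. That pairing puts the furan-bearing carbon C7 next to nitrogen, and the hydrogen-bearing carbon C6 next to C1. The chain C1, N8, N9, C7, C6 closes on itself, so the new ring has five atoms. C1-N8 drops to a single bond. C6-C7 is drawn triple on the left and double on the right. N8 and N9 carry formal charges on the left and none on the right. C1 keeps both of its groups, and the furan ring is drawn unchanged on both sides.

I need numbers now, so I fix how to read them. Unless the sentence names something else, read every energy as electronic energy at B3LYP-D3(BJ)/def2-SVP in the gas phase and every barrier as measured from the complex of the two partners. Also, the bond orders are of Wiberg's kind, in the IAO basis.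

How far apart do C1 and C6 stand on the climb, and N9 and C7? 25% of the way along the stretch of the path in which the bonds change, the electronic energy at B3LYP-D3(BJ)/def2-SVP in the gas phase lies 24.2 kcal/mol above the complex of the two partners; C1-C6 measures 2.27 Å (bond order 0.21), N9-C7 measures 2.34 Å (0.19).

How high is the saddle point? The climb comes out as a barrier of 25.2 kcal/mol at B3LYP-D3(BJ)/def2-SVP in the gas phase, in electronic energy, above the complex of the two partners. Beside it stands a barrier of 27.3 kcal/mol at ωB97M-V/def2-TZVP//B3LYP-D3(BJ)/def2-SVP in the gas phase, in electronic energy, above the complex of the two partners.

Where does the transition state lie? The transition state comes at 34% of the stretch of the path in which the bonds change. I also take the second measure of its position. The two forming bonds have made 29% of their change in bond order at the transition state, on average: by that measure (under 40% early, over 60% late) it is early; where it lies on the way, in per cent of the stretch, is another measure. I note the shape of the path as well. Along the path the bonds change in one stage.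

What do C1-C6 and N9-C7 measure past the saddle point? 96% of the way along the stretch of the path in which the bonds change, the electronic energy at B3LYP-D3(BJ)/def2-SVP in the gas phase lies 20.3 kcal/mol below the complex of the two partners; C1-C6 measures 1.54 Å (bond order 0.97), N9-C7 measures 1.56 Å (0.98). At 96% of that stretch the path is not yet at its end: the energy there lies 13.3 kcal/mol above the minimum at the product end of the path. The step as a whole has a -33.6 kcal/mol reaction energy at B3LYP-D3(BJ)/def2-SVP in the gas phase, in electronic energy, between the minima at the two ends of the path.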